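In `FC(F)(F)[C:6]#[N+:8][O-:7].FC(F)(F)/[N:5]=[CH:2]/c1ccccc1>>FC(F)(F)[C:6]1=[N:8][O:7][C@H:2](c2ccccc2)[N:5]1C(F)(F)F` two bonds have to be made, C6-N5 and O7-C2, and none has to be broken outright. As drawn, from left to right, this step is a 1,3-dipolar cycloaddition of a nitrile oxide to an imine. The nitrile oxide is a chain of three heavy atoms, with a triple bond between C6 and N8 and a single bond between N8 and O7. N8 carries a formal positive charge and O7 a formal negative charge, and the molecule as a whole is neutral. Beyond N8, the only substituent on C6 is a trifluoromethyl group. The imine has a double bond between N5 and C2. Its nitrogen, N5, bears a second trifluoromethyl group, attached directly through the carbon of that group. Its carbon, C2, bears a hydrogen atom and a phenyl group. The two ends of the nitrile oxide add across the double bond of the imine: the carbon end C6 joins the nitrogen N5, and the oxygen end O7 joins the carbon C2. C6-N8 drops from a triple to a double bond, and N5-C2 drops to a single bond. The product is a neutral five-membered ring, running C6, N8, O7, C2, N5 and back to C6, and the formal charges of N8 and O7 are gone. In this ring C6 bears its trifluoromethyl group and a double bond to N8, N5 has three single bonds, and C2 is a saturated stereocentre, drawn with one configuration. Electronic energies in the gas phase, barriers from the separated molecules; both levels on geometries from B3LYP-D3(BJ)/def2-SVP. 6.3 kcal/mol at B3LYP-D3(BJ)/def2-SVP, 11.2 kcal/mol at ωB97M-V/def2-TZVP: this step's barrier moves by +4.9 kcal/mol between the two. The 50 steps of its class computed alike show +4.3 kcal/mol in the median for that change, eight of ten between +3.3 kcal/mol and +5.4 kcal/mol: this step lies inside that span. What to allow for on a next step of this class computed alike: 1.1 kcal/mol around the barrier at B3LYP-D3(BJ)/def2-SVP with the class's median added, as in eight of ten or more of these steps. For this step the sum is 10.6 kcal/mol and the barrier at ωB97M-V/def2-TZVP 11.2 kcal/mol: 0.6 kcal/mol apart, within the allowance; without the median added the miss is 4.9 kcal/mol; this step is itself among the 50 steps counted.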